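On the board we have the step as drawn: `c1(c2oc(ccc2ccc1OC)=O)[C:5](=O)/[CH:6]=[CH:2]/c1cccs1.O=C(C[S-:7])OC>>c1ccsc1[C@@H:2](/[CH:6]=[C:5](/[O-])c1c2oc(=O)ccc2ccc1OC)[S:7]CC(OC)=O`. The bond we have to make is C2-S7, between the thiolate sulfur S7 and C2, and no bond is drawn as breaking. In the drawn product C6-C2 drops to a single bond, C5-C6 rises to a double bond, the carbonyl bond at C5 drops to a single bond, and the negative charge stands on the oxygen of C5. The drawing shows a conjugate addition of a thiolate to an unsaturated carbonyl compound.

Now let us look at the neighbours of the reacting atoms. C2 carries a hydrogen and a thiophene ring. C6 carries a hydrogen and links C2 to C5. C5 carries the oxygen and a fused bicyclic lactone, and in that ring system a methoxy group stands on the carbon next to the one bonded to C5. S7 is joined to a methylene carbon, which bears the methyl ester group.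

Let us fix our terms: charges and Wiberg bond orders come from GFN2-xTB. We have several things to ask. How long is C2-S7 at the saddle? What bond orders do C2-S7, C6-C2 and C5-C6 show there? Which partner gives up charge, and which takes it up? The neural network potential OrbMol v2 supplied structures and energies. The potential imitates ωB97M-V with def2-TZVPD. Geometries and energies both carry a correction from a small network taught on like steps at the potential's target DFT level.

The optimised transition state has C2-S7 measuring 2.31 Å at the transition state, which we set beside C2-S7 measuring 1.90 Å at the end of the path. Its bonding shows a bond order of 0.39 for C2-S7 in the transition state, a bond order of 1.41 for C6-C2 and a bond order of 1.27 for C5-C6. For the charge, the thioglycolate thiolate has given up electron density at the transition state, and the substrate has taken up electron density at the saddle point.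

Then we ask how high the step climbs and where the energy of the product stands. For the energies, barriers count from the complex of the two partners, in gas-phase electronic energy. For the climb the calculation gives a barrier of 13.6 kcal/mol. Beside that barrier stands a 10.8 kcal/mol reaction energy from start to end of the path in the calculation. The barrier is counted from one arrangement and conformer of the partners, and a lower one may exist. One barrier of the step, forward or back, lies near the method's error. The saddle point lies below the separated partners.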